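`N=[C:4]=[CH2:3].C/C=[CH:7]/[NH2:8]`

A ring of six atoms, C3, C4, H7, C7, N8 and H8, holds at the saddle point every bond that changes in `N=[C:4]=[CH2:3].C/C=[CH:7]/[NH2:8]>>[H]/N=[CH:4]\[CH3:3].CC=[C:7]=[NH:8]`. Sorted by what happens to the bonds, this step stands with steps that start from two molecules, from a public data set, recomputed at one level, in which likewise two carbon-hydrogen bonds form, a carbon-hydrogen bond breaks, a hydrogen-nitrogen bond breaks, a carbon-nitrogen single bond becomes a double bond and a carbon-carbon double bond becomes a single bond. In the steps of one class the same bonds change and the same ones share an atom; the members have at most 10 non-hydrogen atoms. One molecule, `[CH2:3]=[C:4]=N`, is the parent ketenimine: its central carbon C4 carries a double bond to the methylene end C3 and a double bond to a nitrogen bearing one hydrogen. The partner, `C/C=[CH:7]/[NH2:8]`, is an enamine: C7 carries H7, the amino nitrogen N8 and a double bond to a carbon bearing the methyl group, while N8 carries H8 and a second hydrogen. Two hydrogens change partners. The H7-C7 bond breaks and the C4-H7 bond forms; the H8-N8 bond breaks and the C3-H8 bond forms. The C3-C4 bond drops to a single bond, and the N8-C7 bond rises to a double bond. What emerges is an imine, `[H]/N=[CH:4]\[CH3:3]`, whose carbon C4 now bears the former H7 and whose C3 is a methyl carbon, and a new ketenimine, `CC=[C:7]=[NH:8]`, whose central carbon C7 bears no hydrogen. B3LYP-D3(BJ)/def2-SVP, gas phase, for energies, geometries and harmonic frequencies alike; in this class two molecules meet at the saddle point, and both barriers count from the separated molecules. A barrier with zero-point energy is the electronic barrier plus the change in the energy that vibrations retain at absolute zero. For this step the calculation gives 48.2 kcal/mol in electronic energy and 45.1 kcal/mol with zero-point energy: its correction is -3.1 kcal/mol. The class is counted over 51 steps: their median correction is -3.2 kcal/mol, and four in five of them fall between -3.7 kcal/mol and -2.8 kcal/mol; the step told here lies inside that range. The rule to carry over: electronic barrier less 3.2 kcal/mol gives the barrier with zero-point energy, within 0.5 kcal/mol for at least four in five counted steps. What the median correction gives here, 45.0 kcal/mol, misses the computed 45.1 kcal/mol by 0.1 kcal/mol: inside the margin. B3LYP-D3(BJ)/def2-SVP puts this step's electronic barrier too low: on the same geometries ωB97M-V/def2-TZVP gives 58.7 kcal/mol.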